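Look at the reactant before anything else: `[H]/[N:3]=[C:2](/[C:1](N)=[C:6](C)C)[NH2:5]`. What sits on the reacting atoms? C2 carries the imine nitrogen N3 and the amino nitrogen N5, and it is joined to C1. C1 bears an amino group of its own and is double-bonded to C6, and C6 carries two methyl groups. Now the product, `C[C:6](C)([C:1](N)=[C:2]=[NH:3])[NH2:5]`. N5 has left C2 and stands on C6, next to the two methyl groups, while C1, C2 and N3 are drawn as a cumulated chain. So you can read the changes off the drawings. C6-N5 forms. C2-N5 breaks. C1-C6 drops to a single bond, and C1-C2 rises to a double bond. No second molecule takes part, and the reacting atoms C2, C1, C6 and N5 form a ring of four atoms at the transition state.

What would you expect with nothing but these drawings? The forecaster reasoned that an amino group crossing such a tight four-membered array should meet a high barrier. It reasoned that the lone pair on N5 could ease the passage somewhat. The forecaster thought that giving up the conjugated system for the cumulated chain should place the product above the reactant, so that the transition state would come late. The forecaster argued that the lone pairs on N3 and on the amino group of C1 would support C2 as its bond to N5 stretches, so that the breaking should come before the making, though it was probably mistaken about that amino group, whose lone pair donates to C6 rather than to C2. It pictured one continuous passage through one transition state, and no resting place on the way would be expected.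

Now walk the path with me from the reactant end. Two conventions come before any number: what follows is electronic energy at B3LYP-D3(BJ)/def2-SVP in the gas phase wherever nothing else is named, with each barrier counted from the minimum at the reactant end of the path, and bond orders are Wiberg bond orders in the IAO basis.

Where do the two bonds to N5 stand at the start of the stretch? In the calculation, at 1% of the stretch of the path in which the bonds change the electronic energy at B3LYP-D3(BJ)/def2-SVP in the gas phase is 36.0 kcal/mol above the minimum at the reactant end of the path, with C6-N5 at 2.49 Å (bond order 0.04), C2-N5 at 1.42 Å (1.08). Keep your eye on both distances to N5 as you move on. How high is the top? The path's summit amounts to a 68.5 kcal/mol barrier in electronic energy above the minimum at the reactant end of the path at B3LYP-D3(BJ)/def2-SVP in the gas phase, and on the same geometries the second method returns a 67.3 kcal/mol barrier in electronic energy above the minimum at the reactant end of the path at ωB97M-V/def2-TZVP//B3LYP-D3(BJ)/def2-SVP in the gas phase. On the height, then, the blind forecast of 50.0 kcal/mol for the barrier in electronic energy above the minimum at the reactant end of the path at B3LYP-D3(BJ)/def2-SVP in the gas phase came out 18.5 kcal/mol too low.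

And where along the stretch is that top? The transition state lies at 42% of the stretch of the path in which the bonds change. Regarding its position, the blind forecast that the transition state would be late does not hold: judged by how far the bond changes have come, the transition state is central.

Step just past the summit and look again at N5 between its two carbon atoms: at 49% of the stretch of the path in which the bonds change the electronic energy at B3LYP-D3(BJ)/def2-SVP in the gas phase is 66.7 kcal/mol above the minimum at the reactant end of the path, with C6-N5 at 1.75 Å (bond order 0.72), C2-N5 at 1.55 Å (0.81). Which of the two bonds to N5 moves ahead of the other? C6-N5 is half changed at 41% of the stretch of the path in which the bonds change, whereas C2-N5 is half changed at 67% of that stretch. As to the sequence, the blind forecast that C2-N5 would change before C6-N5 along the path does not hold: along the path C2-N5 lags behind C6-N5.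

One question remains: does the path pause anywhere between the two ends? The forecast that the path would run in one stage holds: along the path the bonds change in one stage.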